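Before any number is trusted, what do the drawn structures themselves say? The starting molecule `C[C@H]1[CH2:5][CH:6]=[CH:7][C@H:8]1O` is a five-membered carbon ring. C8 carries a hydroxyl group and the hydrogen H8. C5 is a methylene carbon of the ring, and H5 is one of its hydrogens. Between them lie C6 and C7, joined by the ring's only double bond. The remaining ring carbon bears a methyl group and is bonded to both C5 and C8.

What has to happen to reach `C[C@H]1[CH:5]=[CH:6][CH:7]=[C:8]1O` and `[H][H]`? C5-H5 breaks and C8-H8 breaks. H5-H8 forms, and the two hydrogens leave as one molecule. In the carbon frame, C5-C6 rises to a double bond, C6-C7 drops to a single bond, and C7-C8 rises to a double bond. The hydroxyl group now stands on a doubly bonded carbon of a ring with two double bonds. At the saddle point the reacting atoms form a ring of five atoms.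

That is all the drawings give. How high is the barrier for this loss of hydrogen? And how much does that height depend on the level at which it is evaluated? A barrier is a difference between energies, so the sceptic asks what is subtracted from what, and on which geometries. The convention is this: barriers are counted from the minimum at the reactant end of the path; unless something else is named they are given in electronic energy, in the gas phase, at B3LYP-D3(BJ)/def2-SVP. That level is also the one at which the saddle point and the minima on both sides were optimised; every other level is a single point on those geometries.

What, then, does the geometry's own level say of the climb? The calculation gives a 55.2 kcal/mol barrier in electronic energy above the minimum at the reactant end of the path at B3LYP-D3(BJ)/def2-SVP in the gas phase.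

What comes of the same functional with its dispersion term left off? The calculation gives a 57.1 kcal/mol barrier in electronic energy above the minimum at the reactant end of the path at B3LYP/def2-SVP//B3LYP-D3(BJ)/def2-SVP in the gas phase. What of another functional with the triple-zeta basis set? There the calculation gives a 61.9 kcal/mol barrier in electronic energy above the minimum at the reactant end of the path at M06-2X/def2-TZVP//B3LYP-D3(BJ)/def2-SVP in the gas phase. And the third? It gives a 60.8 kcal/mol barrier in electronic energy above the minimum at the reactant end of the path at ωB97M-V/def2-TZVP//B3LYP-D3(BJ)/def2-SVP in the gas phase.

A barrier alone leaves the other end of the path open. Where do the products lie against the starting molecule? At the geometry's own level the calculation finds a reaction energy of 24.5 kcal/mol in electronic energy between the minima at the two ends of the path at B3LYP-D3(BJ)/def2-SVP in the gas phase. Next comes a reaction energy of 23.9 kcal/mol in electronic energy between the minima at the two ends of the path at B3LYP/def2-SVP//B3LYP-D3(BJ)/def2-SVP in the gas phase. The second functional yields a reaction energy of 25.8 kcal/mol in electronic energy between the minima at the two ends of the path at M06-2X/def2-TZVP//B3LYP-D3(BJ)/def2-SVP in the gas phase. The third yields a reaction energy of 26.8 kcal/mol in electronic energy between the minima at the two ends of the path at ωB97M-V/def2-TZVP//B3LYP-D3(BJ)/def2-SVP in the gas phase.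

How far does the barrier move against the geometry's own level, taken in the same order? According to the calculation, going from B3LYP-D3(BJ)/def2-SVP to B3LYP/def2-SVP//B3LYP-D3(BJ)/def2-SVP, in electronic energy in the gas phase, raises the barrier, counted from the minimum at the reactant end of the path, by 1.8 kcal/mol. Likewise, going from B3LYP-D3(BJ)/def2-SVP to M06-2X/def2-TZVP//B3LYP-D3(BJ)/def2-SVP, in electronic energy in the gas phase, raises the barrier, counted from the minimum at the reactant end of the path, by 6.7 kcal/mol. Finally, going from B3LYP-D3(BJ)/def2-SVP to ωB97M-V/def2-TZVP//B3LYP-D3(BJ)/def2-SVP, in electronic energy in the gas phase, raises the barrier, counted from the minimum at the reactant end of the path, by 5.6 kcal/mol.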